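`N#Cc1ccc(-c2ccccc2[C:4]2=[CH:1][C:8](=[O:7])[C:9](=[O:2])[O:6]2)cc1`

Which groups sit on the reacting atoms? C4 carries a biaryl group, whose far ring bears a cyano group. C1 carries one hydrogen. C8 bears O7, C9 bears O2, and O6 links C9 back to C4. The furan-2,3-dione ring has five members. The step as drawn is `N#Cc1ccc(-c2ccccc2[C:4]2=[CH:1][C:8](=[O:7])[C:9](=[O:2])[O:6]2)cc1>>N#Cc1ccc(-c2ccccc2[C:4]([CH:1]=[C:8]=[O:7])=[O:6])cc1.[C-:9]#[O+:2]`.

As drawn, from left to right, this step is a loss of carbon monoxide from a furan-2,3-dione to an alpha-oxoketene.

What must happen to the bonds? Two bonds break, O6-C9 and C9-C8. O6-C4 rises to a double bond, C1-C4 drops to a single bond, and C8-C1 rises to a double bond.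

What could be guessed from the drawing alone? The forecaster reasoned that both bonds to C9 would break in one concerted event. It expected the triple bond of carbon monoxide to develop late and mistakenly took it to be rather weak, though once formed it is among the strongest bonds known. The forecaster judged that a catalyst would not be needed to cross the barrier. The adjacent carbonyl carbons of the reactant should push toward loss of carbon monoxide. An ester linkage and a conjugated enone would be given up, though, and the ketene was expected to be a high-energy group. The forecaster concluded that the step should be uphill in electronic energy.

A sceptic first asks what any figure refers to. For the terms of the count, energies are given in electronic energy at ωB97M-V/def2-TZVP//B3LYP-D3(BJ)/def2-SVP in the gas phase, unless something else is named, and a barrier is counted from the reactant at its lowest located minimum. How high is the climb, then? The saddle point stands at a barrier of 27.1 kcal/mol in electronic energy above the reactant at its lowest located minimum at ωB97M-V/def2-TZVP//B3LYP-D3(BJ)/def2-SVP in the gas phase. The blind forecast of 31.0 kcal/mol for the barrier in electronic energy above the reactant at its lowest located minimum at ωB97M-V/def2-TZVP//B3LYP-D3(BJ)/def2-SVP in the gas phase lies 3.9 kcal/mol over the calculated value.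

Does that figure depend on the method chosen? With the saddle point and the minima on both sides kept as optimised at B3LYP-D3(BJ)/def2-SVP, the barrier in electronic energy above the reactant at its lowest located minimum in the gas phase comes to 27.4 kcal/mol at B3LYP-D3(BJ)/def2-SVP, 26.2 kcal/mol at B3LYP-D3(BJ)/6-31G(d), 24.0 kcal/mol at B3LYP-D3(BJ)/def2-TZVP, 31.0 kcal/mol at PBE0-D3(BJ)/def2-TZVP and 27.1 kcal/mol at ωB97M-V/def2-TZVP. What does each step away from the geometry's own level do? Going from B3LYP-D3(BJ)/def2-SVP to B3LYP-D3(BJ)/6-31G(d)//B3LYP-D3(BJ)/def2-SVP, in electronic energy in the gas phase, lowers the barrier, counted from the reactant at its lowest located minimum, by 1.2 kcal/mol. A second case: going from B3LYP-D3(BJ)/def2-SVP to B3LYP-D3(BJ)/def2-TZVP//B3LYP-D3(BJ)/def2-SVP, in electronic energy in the gas phase, lowers the barrier, counted from the reactant at its lowest located minimum, by 3.4 kcal/mol. A third: going from B3LYP-D3(BJ)/def2-SVP to PBE0-D3(BJ)/def2-TZVP//B3LYP-D3(BJ)/def2-SVP, in electronic energy in the gas phase, raises the barrier, counted from the reactant at its lowest located minimum, by 3.6 kcal/mol.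

What happens once a continuum surrounds the molecule? Going from the gas phase to a conductor-like polarizable continuum model of toluene at B3LYP-D3(BJ)/def2-SVP, in electronic energy, raises the barrier, counted from the reactant at its lowest located minimum, by 1.9 kcal/mol. A second model of that solvent answers too: going from the gas phase to the SMD (solvation model based on density) continuum model of toluene at B3LYP-D3(BJ)/def2-SVP, in electronic energy, raises the barrier, counted from the reactant at its lowest located minimum, by 3.0 kcal/mol. For the other solvent, going from the gas phase to a conductor-like polarizable continuum model of acetonitrile at B3LYP-D3(BJ)/def2-SVP, in electronic energy, raises the barrier, counted from the reactant at its lowest located minimum, by 3.6 kcal/mol. Its second model completes the set: going from the gas phase to the SMD (solvation model based on density) continuum model of acetonitrile at B3LYP-D3(BJ)/def2-SVP, in electronic energy, raises the barrier, counted from the reactant at its lowest located minimum, by 4.8 kcal/mol.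

Where does the step lead? The path ends with a reaction energy in electronic energy between the minima at the two ends of the path at ωB97M-V/def2-TZVP//B3LYP-D3(BJ)/def2-SVP in the gas phase that comes to 10.9 kcal/mol. The same two minima yield a reaction energy in electronic energy between the minima at the two ends of the path at B3LYP-D3(BJ)/def2-SVP in the gas phase that comes to 17.3 kcal/mol. The separate molecules yield a reaction energy in electronic energy between the separate, relaxed molecules of the two sides at ωB97M-V/def2-TZVP//B3LYP-D3(BJ)/def2-SVP in the gas phase that comes to 12.5 kcal/mol. The blind forecast of 6.0 kcal/mol for the reaction energy in electronic energy between the separate, relaxed molecules of the two sides at ωB97M-V/def2-TZVP//B3LYP-D3(BJ)/def2-SVP in the gas phase lies 6.5 kcal/mol under the calculated value.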